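I read the drawing first: `COC(=O)[N:3]=[N+:4]=[N-:7].O=C1C=CC(=O)N1C[CH:5]=[CH2:6]>>COC(=O)[N:3]1[N:4]=[N:7][C@H:5](CN2C(=O)C=CC2=O)[CH2:6]1`. N3 carries the methyl ester group through its carbonyl carbon. N7 is the bare end of the azide. C6 is the unsubstituted methylene end of the alkene. C5 carries a methylene that leads to the nitrogen of an imide ring. That ring keeps its own carbon-carbon double bond, and the drawing leaves it untouched.

The step drawn here, read from left to right, is a 1,3-dipolar cycloaddition of an azide to an alkene.

I list the changes. N3-C6 forms and N7-C5 forms. C6-C5 drops to a single bond, and so does N3-N4. A five-membered ring closes.

I have no energy yet, so I start with the forecaster. The forecaster reasoned that the ester group drew electron density out of the azide. It reasoned that the alkene was essentially unactivated. The forecaster expected a barrier below that of an alkyl azide, and it expected one above that of a highly polarised alkene. The forecaster argued that two pi bonds were traded for two sigma bonds. It expected a clear release of energy from that trade. It also expected part of the conjugation between azide and ester to be lost.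

Now I need numbers, and I fix the convention: unless the sentence names something else, read every energy as electronic energy at ωB97M-V/def2-TZVP on geometries from B3LYP-D3(BJ)/def2-SVP in the gas phase and every barrier as measured from the separated molecules.

I begin with the saddle point, where the calculation finds a barrier of 20.2 kcal/mol at ωB97M-V/def2-TZVP//B3LYP-D3(BJ)/def2-SVP in the gas phase, in electronic energy, above the separated molecules. On that height, the blind forecast of 19.0 kcal/mol for the barrier in electronic energy above the separated molecules at ωB97M-V/def2-TZVP//B3LYP-D3(BJ)/def2-SVP in the gas phase lies 1.2 kcal/mol under the calculated value and counts as a hit.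

I move one kind of energy at a time. Zero-point energy comes next, and I write down a barrier of 21.3 kcal/mol at ωB97M-V/def2-TZVP//B3LYP-D3(BJ)/def2-SVP in the gas phase, in electronic energy with zero-point energy, above the separated molecules. For enthalpy I write a barrier of 20.9 kcal/mol at ωB97M-V/def2-TZVP//B3LYP-D3(BJ)/def2-SVP in the gas phase, in enthalpy, above the separated molecules. Free energy comes after that, and I note a barrier of 33.3 kcal/mol at ωB97M-V/def2-TZVP//B3LYP-D3(BJ)/def2-SVP in the gas phase, in free energy (harmonic, 1 atm), above the separated molecules. Treating the low modes differently, I note a barrier of 35.0 kcal/mol at ωB97M-V/def2-TZVP//B3LYP-D3(BJ)/def2-SVP in the gas phase, in free energy (low modes after Grimme, 1 atm), above the separated molecules.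

One choice remains. For a free energy of dissolved molecules, the standard state is the fixed concentration at which each species is counted, where a gas is counted from a fixed pressure. Switching to that state, I record a barrier of 31.4 kcal/mol at ωB97M-V/def2-TZVP//B3LYP-D3(BJ)/def2-SVP in the gas phase, in free energy (harmonic, 1 M), above the separated molecules. With the Grimme treatment I record a barrier of 33.1 kcal/mol at ωB97M-V/def2-TZVP//B3LYP-D3(BJ)/def2-SVP in the gas phase, in free energy (low modes after Grimme, 1 M), above the separated molecules.

Now I go to where the step leads. The geometry method alone gives a -20.0 kcal/mol reaction energy at B3LYP-D3(BJ)/def2-SVP in the gas phase, in electronic energy, between the minima at the two ends of the path. The path itself has a -23.8 kcal/mol reaction energy at ωB97M-V/def2-TZVP//B3LYP-D3(BJ)/def2-SVP in the gas phase, in electronic energy, between the minima at the two ends of the path. The free partners and the free product give a -32.3 kcal/mol reaction energy at ωB97M-V/def2-TZVP//B3LYP-D3(BJ)/def2-SVP in the gas phase, in electronic energy, between the separate, relaxed molecules of the two sides. The blind forecast of -29.0 kcal/mol for the reaction energy in electronic energy between the separate, relaxed molecules of the two sides at ωB97M-V/def2-TZVP//B3LYP-D3(BJ)/def2-SVP in the gas phase lies 3.3 kcal/mol over the calculated value.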